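`COc1cccc([C:2](=O)[O:9]/[C:8](C)=[N:6]/C)c1`

Let us start with what is on the board. C2 is a carbonyl carbon, and it carries an aryl ring with a methoxy group meta to it. Its other neighbour is O9, which is also bonded to C8. C8 bears a methyl group and a double bond to N6, and N6 bears a methyl group of its own. Here is the step as drawn: `COc1cccc([C:2](=O)[O:9]/[C:8](C)=[N:6]/C)c1>>COc1cccc([C:2](=O)[N:6](C)[C:8](C)=[O:9])c1`. As drawn, from left to right, this step is a Mumm rearrangement.

Reading across the arrow, N6-C2 forms and O9-C2 breaks. C8-O9 rises to a double bond, and C8-N6 drops to a single bond. C2 keeps its own carbonyl oxygen and its aryl ring, and its new neighbour is N6.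

We work from one set of structures: the saddle point and the minima on both sides are optimised at B3LYP-D3(BJ)/def2-SVP, and every other level here is a single point on those structures. What does going to another level do to the barrier? How high is the barrier at each level? And what energy separates the two sides?

A convention goes on the board now: barriers are counted from the reactant at its lowest located minimum; unless something else is named they are given in electronic energy, in the gas phase, at B3LYP-D3(BJ)/def2-SVP.

We begin with the basis set, keeping the same name in front of it: in electronic energy in the gas phase, the change from B3LYP-D3(BJ)/def2-SVP to B3LYP-D3(BJ)/def2-TZVP//B3LYP-D3(BJ)/def2-SVP moves the barrier, counted from the reactant at its lowest located minimum, by 0.2 kcal/mol, which counts as about the same. Next comes the level with the other functional in our set: in electronic energy in the gas phase, the change from B3LYP-D3(BJ)/def2-SVP to PBE0-D3(BJ)/def2-TZVP//B3LYP-D3(BJ)/def2-SVP moves the barrier, counted from the reactant at its lowest located minimum, by 0.8 kcal/mol, which counts as about the same.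

Now for the barriers themselves, in the same order of levels: keeping the structures of the saddle point and of the minima on both sides as B3LYP-D3(BJ)/def2-SVP gave them, the barrier in electronic energy above the reactant at its lowest located minimum in the gas phase is 21.4 kcal/mol at B3LYP-D3(BJ)/def2-SVP, 21.2 kcal/mol at B3LYP-D3(BJ)/def2-TZVP and 20.6 kcal/mol at PBE0-D3(BJ)/def2-TZVP.

That leaves the two ends of the step, with the product on one side and the reactant on the other. The calculation gives a reaction energy in electronic energy between the separate, relaxed molecules of the two sides at B3LYP-D3(BJ)/def2-SVP in the gas phase that comes to -16.1 kcal/mol. Beside it we write a reaction energy in electronic energy between the separate, relaxed molecules of the two sides at B3LYP-D3(BJ)/def2-TZVP//B3LYP-D3(BJ)/def2-SVP in the gas phase that comes to -14.8 kcal/mol. The remaining entry on the board is a reaction energy in electronic energy between the separate, relaxed molecules of the two sides at PBE0-D3(BJ)/def2-TZVP//B3LYP-D3(BJ)/def2-SVP in the gas phase that comes to -15.4 kcal/mol.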